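Two bonds have to be made in `Cl/[CH:1]=[CH:4]/[CH:2]=[CH2:5].COC(=O)C[CH:3]=[O:6]>>COC(=O)C[C@@H:3]1[CH2:5][CH:2]=[CH:4][C@H:1](Cl)[O:6]1`: C5-C3 forms between the methylene end of the chlorinated chain and the aldehyde carbon, and C1-O6 forms between the carbon bearing the chlorine and the aldehyde oxygen. The drawn double bonds give way as well: C5-C2, C4-C1 and C3-O6 each drop to a single bond, and C2-C4 rises to a double bond.

What do these changes build? Closing C5-C3 and C1-O6 gives a six-membered ring of O6, C3, C5, C2, C4 and C1. In that ring C1 carries the chlorine, and C3 carries the side chain with the ester group.

The step drawn here, read from left to right, is a hetero-Diels-Alder reaction of a diene with a heterodienophile.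

Where does the saddle point of this step come from? Its geometry and those of the minima on both sides were optimised at B3LYP-D3(BJ)/def2-SVP. At the saddle point the reacting atoms form a ring of six atoms, and the transition state is endo. Every other level named here is a single point on those geometries.

What happens to the barrier when the energy is taken at another level, and how high is it at each one?

The setting, unless another is named: electronic energy, B3LYP-D3(BJ)/def2-SVP, the gas phase, with a barrier measured from the separated molecules.

One level differs from the geometry's own in its basis set alone. Set against B3LYP-D3(BJ)/def2-SVP, B3LYP-D3(BJ)/def2-TZVP//B3LYP-D3(BJ)/def2-SVP raises the barrier, counted from the separated molecules, by 3.9 kcal/mol; both barriers are in electronic energy in the gas phase.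

The other two differ in functional and basis set alike, so take them in turn. Set against B3LYP-D3(BJ)/def2-SVP, M06-2X/6-31G(d)//B3LYP-D3(BJ)/def2-SVP raises the barrier, counted from the separated molecules, by 2.1 kcal/mol; both barriers are in electronic energy in the gas phase. The remaining level has a shift of its own. Set against B3LYP-D3(BJ)/def2-SVP, ωB97X-D/6-311+G(d,p)//B3LYP-D3(BJ)/def2-SVP raises the barrier, counted from the separated molecules, by 5.3 kcal/mol; both barriers are in electronic energy in the gas phase.

With the shifts told, what are the barriers themselves? On the geometries optimised at B3LYP-D3(BJ)/def2-SVP, the saddle point's and those of the minima on both sides, the barrier in electronic energy above the separated molecules in the gas phase comes to 17.1 kcal/mol at B3LYP-D3(BJ)/def2-SVP, 21.0 kcal/mol at B3LYP-D3(BJ)/def2-TZVP, 19.2 kcal/mol at M06-2X/6-31G(d) and 22.4 kcal/mol at ωB97X-D/6-311+G(d,p).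

And the step as a whole, from the two reactants to the ring? The calculation puts it at a -33.3 kcal/mol reaction energy between the separate, relaxed molecules of the two sides, in electronic energy at B3LYP-D3(BJ)/def2-SVP in the gas phase. Next stands a -25.4 kcal/mol reaction energy between the separate, relaxed molecules of the two sides, in electronic energy at B3LYP-D3(BJ)/def2-TZVP//B3LYP-D3(BJ)/def2-SVP in the gas phase. Beside these comes a -39.1 kcal/mol reaction energy between the separate, relaxed molecules of the two sides, in electronic energy at M06-2X/6-31G(d)//B3LYP-D3(BJ)/def2-SVP in the gas phase. The series ends with a -32.4 kcal/mol reaction energy between the separate, relaxed molecules of the two sides, in electronic energy at ωB97X-D/6-311+G(d,p)//B3LYP-D3(BJ)/def2-SVP in the gas phase.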